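`COC(OC)c1cccc[c:6]1[N+:4]#[C-:3]`

You have one bond to make, C6-C3, and one bond to break, C6-N4, and here is the whole reaction with its labels: `COC(OC)c1cccc[c:6]1[N+:4]#[C-:3]>>COC(OC)c1cccc[c:6]1[C:3]#[N:4]`. What do you see on the left? You see a benzene ring, six carbons, with two substituents on neighbouring ring carbons. One of those carbons carries the acetal carbon with its two methoxy groups, and that part bears no labels. Its neighbour in the ring is C6, and C6 is joined to N4. N4 is triple-bonded to C3, the end atom of the isocyano group, and the drawing puts a formal plus on N4 and a formal minus on C3. So the ring holds this group through nitrogen.

And on the right? You see the ring and the acetal carbon again, drawn just as before, but C6 is now joined to C3. C3 is triple-bonded to N4, N4 is the end atom of a cyano group, and the formal charges are gone. So no atom enters or leaves: left and right are isomers, and the group has been turned end for end on the ring.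

Now count neighbours, because that tells you what the step has to do. How many does C6 have? It has three on both sides, two ring carbons and one atom of the group, but that one atom is N4 on the left and C3 on the right. C3 has one neighbour on the left and two on the right. N4 has two on the left and one on the right. The triple bond between those two atoms stands in both drawings. In the same step, then, C6-C3 forms and C6-N4 breaks.

How high is the pass for this step?

No structure was relaxed in a solvent: each number there rests on single points at the gas-phase geometries and is set against the gas phase; energies are electronic, at B3LYP-D3(BJ)/def2-SVP, the barrier counted from the minimum at the reactant end of the path; 0.5 kcal/mol or less counts as about the same. For this step the calculation finds a barrier of 41.8 kcal/mol in the gas phase. For acetonitrile, the conductor-like model raises the barrier by 0.6 kcal/mol; SMD leaves it unchanged to the tenth of a kcal/mol: the second counts as about the same as in the gas phase. For toluene, the conductor-like model raises the barrier by 0.4 kcal/mol; SMD lowers it by 0.1 kcal/mol: both count as about the same as in the gas phase. Acetonitrile and toluene leave the barrier about where the other does, 0.2 kcal/mol apart, both in the conductor-like model. The charges are IAO charges. The labelled atoms are C6, the ring carbon, and N4 and C3, the nitrogen and the end carbon of the isocyano group as drawn; at them C6-N4 breaks and C6-C3 forms. Signs aside, the labelled atoms bear about as much charge at the transition state as at the reactant end of the path. In every 100 steps computed alike whose labelled atoms bear about as much charge, signs aside, at the transition state, acetonitrile in the conductor-like model lowers the barrier in 51, raises it in 16 and leaves it about the same in 33: this step belongs to the 16 with the higher barrier; in SMD acetonitrile leaves this step's barrier about the same.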